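Groups on the reacting atoms, straight from `Clc1ccc([CH:7]=[N+:1]=[N-:4])cc1.C[C:5]#[CH:3]>>C[C:5]1=[CH:3][N:4]=[N:1][C@H:7]1c1ccc(Cl)cc1`: C7 is the carbon end of the diazo group and carries one hydrogen and the para-chlorophenyl ring, N1 is the central nitrogen and N4 the terminal one. On propyne, C5 carries the methyl group and C3 carries just a hydrogen. The step drawn here, read from left to right, is a 1,3-dipolar cycloaddition of a diazo compound to an alkyne. Two bonds form, C7-C5 and N4-C3, and in the product they close a ring of five atoms.

How high should the climb be? The forecaster reasoned that conjugation with the aryl group would stabilise the diazo unit and that this stabilisation would be lost on the way to the transition state. It thought the barrier should go up for that reason. The forecaster assumed that propyne would offer no strong electron-withdrawing group to lower the barrier. And the energy of the whole step? The forecaster argued that two pi bonds would give way to two new sigma bonds. The triple bond should be a high-energy partner in this. Lost aryl conjugation should temper the release somewhat.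

Now the numbers. For what follows, the level is ωB97M-V/def2-TZVP//B3LYP-D3(BJ)/def2-SVP in the gas phase, the energies are given in electronic energy and a barrier is counted from the separated molecules, unless something else is named. The bottom rung of the ladder is a barrier of 18.0 kcal/mol at ωB97M-V/def2-TZVP//B3LYP-D3(BJ)/def2-SVP in the gas phase, in electronic energy, above the separated molecules. The blind forecast of 17.0 kcal/mol for the barrier in electronic energy above the separated molecules at ωB97M-V/def2-TZVP//B3LYP-D3(BJ)/def2-SVP in the gas phase was 1.0 kcal/mol too low, which counts as a hit.

Same saddle point, other kinds of energy. Zero-point energy is the vibrational energy that a molecule keeps even at absolute zero. The first correction gives a barrier of 19.2 kcal/mol at ωB97M-V/def2-TZVP//B3LYP-D3(BJ)/def2-SVP in the gas phase, in electronic energy with zero-point energy, above the separated molecules. The next rung gives a barrier of 18.6 kcal/mol at ωB97M-V/def2-TZVP//B3LYP-D3(BJ)/def2-SVP in the gas phase, in enthalpy, above the separated molecules. Then comes a barrier of 30.3 kcal/mol at ωB97M-V/def2-TZVP//B3LYP-D3(BJ)/def2-SVP in the gas phase, in free energy (harmonic, 1 atm), above the separated molecules. Treating the low modes apart gives a barrier of 31.0 kcal/mol at ωB97M-V/def2-TZVP//B3LYP-D3(BJ)/def2-SVP in the gas phase, in free energy (low modes after Grimme, 1 atm), above the separated molecules. Changing the standard state gives a barrier of 28.4 kcal/mol at ωB97M-V/def2-TZVP//B3LYP-D3(BJ)/def2-SVP in the gas phase, in free energy (harmonic, 1 M), above the separated molecules. The last variant is a barrier of 29.1 kcal/mol at ωB97M-V/def2-TZVP//B3LYP-D3(BJ)/def2-SVP in the gas phase, in free energy (low modes after Grimme, 1 M), above the separated molecules.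

Next question: counted from where? The two partners also form a complex at the reactant end of the path, and that minimum is a starting point of its own. From there the calculation has a barrier of 22.8 kcal/mol at ωB97M-V/def2-TZVP//B3LYP-D3(BJ)/def2-SVP in the gas phase, in electronic energy, above the complex of the two partners. From that same minimum the low-mode rung stands at a barrier of 24.7 kcal/mol at ωB97M-V/def2-TZVP//B3LYP-D3(BJ)/def2-SVP in the gas phase, in free energy (low modes after Grimme, 1 atm), above the complex of the two partners.

Last, where the step leads. The blind forecast of -43.0 kcal/mol for the reaction energy in electronic energy between the separate, relaxed molecules of the two sides at ωB97M-V/def2-TZVP//B3LYP-D3(BJ)/def2-SVP in the gas phase was 9.3 kcal/mol too high. The step ends on a -52.3 kcal/mol reaction energy at ωB97M-V/def2-TZVP//B3LYP-D3(BJ)/def2-SVP in the gas phase, in electronic energy, between the separate, relaxed molecules of the two sides. The path shows a -47.6 kcal/mol reaction energy at ωB97M-V/def2-TZVP//B3LYP-D3(BJ)/def2-SVP in the gas phase, in electronic energy, between the minima at the two ends of the path. It also shows a -42.6 kcal/mol reaction energy at B3LYP-D3(BJ)/def2-SVP in the gas phase, in electronic energy, between the minima at the two ends of the path.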